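`CC[N+:5](=[CH2:2])[O-:7].CC[C:1](C)=[CH2:3]`

Start with the ring of five atoms in which the bonds change: C2, N5 and O7 come from one molecule, C1 and C3 from the other. You can see them in the reaction as drawn: `CC[N+:5](=[CH2:2])[O-:7].CC[C:1](C)=[CH2:3]>>CC[N:5]1[CH2:2][CH2:3][C@@:1](C)(CC)[O:7]1`. As drawn, from left to right, this step is a 1,3-dipolar cycloaddition of a nitrone to an alkene.

Now read the drawing atom by atom with me. In `CC[N+:5](=[CH2:2])[O-:7]`, N5 carries a formal plus charge and an ethyl group, O7 carries a formal minus charge, and C2 is a methylene end, double-bonded to N5. In `CC[C:1](C)=[CH2:3]`, C3 is the methylene end of the double bond, and C1 bears a methyl group and an ethyl group. Now go to `CC[N:5]1[CH2:2][CH2:3][C@@:1](C)(CC)[O:7]1`. There N5 is neutral and keeps its ethyl group, O7 is joined to N5 and C1, C3 is joined to C2 and C1, and C1 still bears its methyl and ethyl groups. So two bonds form: C2-C3 joins the two methylene ends, and O7-C1 joins the oxygen to the carbon with the two alkyl groups. You can also see that C2-N5 drops to a single bond and that C3-C1 drops to a single bond. Both formal charges are gone on the right-hand side.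

From here on you follow the calculation. The setting, unless another is named: electronic energy, B3LYP-D3(BJ)/def2-SVP, the gas phase, with a barrier measured from the complex of the two partners. The bond orders are of Wiberg's kind, in the IAO basis and the charges are IAO charges. Keep your eye on C2 and C3, and on O7 and C1. How far apart do these pairs stand near the start of the stretch? The point at 2% of the stretch of the path in which the bonds change has an electronic energy at B3LYP-D3(BJ)/def2-SVP in the gas phase of 5.9 kcal/mol above the complex of the two partners, with 2.79 Å for C2-C3 (bond order 0.05), 2.60 Å for O7-C1 (0.05).

The shape at the transition state is exo, with the methyl group on C1 as the reference group. Where on the path does the transition state lie? The transition state comes at 47% of the stretch of the path in which the bonds change. What do C2-C3 and O7-C1 look like at that point? The point at 47% of the stretch of the path in which the bonds change has an electronic energy at B3LYP-D3(BJ)/def2-SVP in the gas phase of 14.5 kcal/mol above the complex of the two partners, with 2.18 Å for C2-C3 (bond order 0.39), 2.20 Å for O7-C1 (0.29). How high is it? The calculation gives a barrier that comes to 14.5 kcal/mol in electronic energy above the complex of the two partners at B3LYP-D3(BJ)/def2-SVP in the gas phase. Beside it stands a barrier that comes to 18.1 kcal/mol in electronic energy above the complex of the two partners at ωB97M-V/def2-TZVP//B3LYP-D3(BJ)/def2-SVP in the gas phase. Is it early or late? Early or late is judged here by the bond orders: on average the two forming bonds have come 36% of their way at the transition state (early under 40%, late over 60%), which makes it early; the place on the way, in per cent of the stretch, is a second measure. The path has a single stage.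

Look at C2-C3 and O7-C1 once more. The point at 51% of the stretch of the path in which the bonds change has an electronic energy at B3LYP-D3(BJ)/def2-SVP in the gas phase of 14.3 kcal/mol above the complex of the two partners, with 2.13 Å for C2-C3 (bond order 0.45), 2.16 Å for O7-C1 (0.33). The path goes on beyond the point at 51% of that stretch: the energy there is still 39.1 kcal/mol above the minimum at the product end of the path. The calculation finds a reaction energy that comes to -24.8 kcal/mol in electronic energy between the minima at the two ends of the path at B3LYP-D3(BJ)/def2-SVP in the gas phase.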